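Before any number, read the groups in the drawing: `C[Si](C)(C)C[C@@H:9]([C:1](C)=[O:7])[SiH3:5]>>C[Si](C)(C)C/[CH:9]=[C:1](/C)[O:7][SiH3:5]`. On the left, C9 carries one hydrogen, the silyl group on Si5, a methylene bearing a trimethylsilyl group, and the ketone carbon C1. C1 in turn holds a methyl group and the oxygen O7, and Si5 carries three hydrogens. On the right, `C[Si](C)(C)C/[CH:9]=[C:1](/C)[O:7][SiH3:5]`, Si5 sits on O7. Si5-O7 forms and Si5-C9 breaks. C9-C1 rises to a double bond and C1-O7 drops to a single bond.

The step drawn here, read from left to right, is a 1,3-shift of a silyl group from carbon to oxygen.

What would a chemist guess from that drawing alone? The forecaster reasoned that a silicon-oxygen bond would be stronger than the silicon-carbon bond it replaced. It expected conjugation of the oxygen lone pair with the new double bond to help. Trading a carbon-oxygen double bond for a carbon-carbon double bond should cost a good deal. The forecaster concluded that the step would still run downhill. The forecaster pictured partial negative charge gathering on C9 as the silicon left it. It reasoned that the silylmethyl group on C9 would neither help nor hinder that charge. The small silyl group should reach oxygen easily.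

So how high is the climb? Barriers are counted from the reactant at its lowest located minimum; unless something else is named they are given in electronic energy, in the gas phase, at ωB97M-V/def2-TZVP//B3LYP-D3(BJ)/def2-SVP. On that footing the calculation arrives at a 29.8 kcal/mol barrier in electronic energy above the reactant at its lowest located minimum at ωB97M-V/def2-TZVP//B3LYP-D3(BJ)/def2-SVP in the gas phase. The blind forecast of 31.0 kcal/mol for the barrier in electronic energy above the reactant at its lowest located minimum at ωB97M-V/def2-TZVP//B3LYP-D3(BJ)/def2-SVP in the gas phase lies 1.2 kcal/mol over the calculated value and counts as a hit.

Where does the count start? The minimum at the reactant end of the path is a starting point of its own, and from there the calculation shows a 29.8 kcal/mol barrier in electronic energy above the minimum at the reactant end of the path at ωB97M-V/def2-TZVP//B3LYP-D3(BJ)/def2-SVP in the gas phase.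

Now change the method and keep the structures. On the geometries optimised at B3LYP-D3(BJ)/def2-SVP, the saddle point's and those of the minima on both sides, the barrier in electronic energy above the reactant at its lowest located minimum in the gas phase comes to 34.5 kcal/mol at B3LYP-D3(BJ)/def2-SVP, 31.9 kcal/mol at B3LYP-D3(BJ)/def2-TZVP, 29.6 kcal/mol at PBE0-D3(BJ)/def2-TZVP, 32.5 kcal/mol at ωB97X-D/def2-TZVP and 29.8 kcal/mol at ωB97M-V/def2-TZVP. Each of these can also be read against the level that supplied the geometries. First, going from B3LYP-D3(BJ)/def2-SVP to B3LYP-D3(BJ)/def2-TZVP//B3LYP-D3(BJ)/def2-SVP, in electronic energy in the gas phase, lowers the barrier, counted from the reactant at its lowest located minimum, by 2.6 kcal/mol. Next, going from B3LYP-D3(BJ)/def2-SVP to PBE0-D3(BJ)/def2-TZVP//B3LYP-D3(BJ)/def2-SVP, in electronic energy in the gas phase, lowers the barrier, counted from the reactant at its lowest located minimum, by 4.9 kcal/mol. Then, going from B3LYP-D3(BJ)/def2-SVP to ωB97X-D/def2-TZVP//B3LYP-D3(BJ)/def2-SVP, in electronic energy in the gas phase, lowers the barrier, counted from the reactant at its lowest located minimum, by 2.0 kcal/mol.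

Solvent comes last, with two continuum models for each of two solvents. For the polar one, going from the gas phase to a conductor-like polarizable continuum model of acetonitrile at B3LYP-D3(BJ)/def2-SVP, in electronic energy, moves the barrier, counted from the reactant at its lowest located minimum, by 0.1 kcal/mol, which counts as about the same. Its second model behaves this way: going from the gas phase to the SMD (solvation model based on density) continuum model of acetonitrile at B3LYP-D3(BJ)/def2-SVP, in electronic energy, moves the barrier, counted from the reactant at its lowest located minimum, by 0.5 kcal/mol, which counts as about the same. Toluene gets both treatments as well. With the first, going from the gas phase to a conductor-like polarizable continuum model of toluene at B3LYP-D3(BJ)/def2-SVP, in electronic energy, moves the barrier, counted from the reactant at its lowest located minimum, by 0.0 kcal/mol, which counts as about the same. With the second, going from the gas phase to the SMD (solvation model based on density) continuum model of toluene at B3LYP-D3(BJ)/def2-SVP, in electronic energy, moves the barrier, counted from the reactant at its lowest located minimum, by 0.4 kcal/mol, which counts as about the same.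

Where does the step lead? The path closes with a reaction energy of -9.3 kcal/mol in electronic energy between the minima at the two ends of the path at ωB97M-V/def2-TZVP//B3LYP-D3(BJ)/def2-SVP in the gas phase. The geometry level shows a reaction energy of -7.0 kcal/mol in electronic energy between the minima at the two ends of the path at B3LYP-D3(BJ)/def2-SVP in the gas phase. The free molecules show a reaction energy of -9.6 kcal/mol in electronic energy between the separate, relaxed molecules of the two sides at ωB97M-V/def2-TZVP//B3LYP-D3(BJ)/def2-SVP in the gas phase. The blind forecast of -18.0 kcal/mol for the reaction energy in electronic energy between the separate, relaxed molecules of the two sides at ωB97M-V/def2-TZVP//B3LYP-D3(BJ)/def2-SVP in the gas phase lies 8.4 kcal/mol under the calculated value.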